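The forecaster could see the two drawn structures, the labels on the reacting atoms, and the list of bonds that change. It could see no energy, no distance and no bond order.

What do the structures say? The reactant is `CO/[CH:3]=[CH:1]/COC/[CH:8]=[CH:7]/[CH:6]=[CH2:2]`, one open chain. A four-carbon diene runs from C8 through C7 and C6 to the methylene end C2. The C3-C1 double bond carries a methoxy group on C3. An ether chain of three atoms joins C1 to C8. In the product `CO[C@H:3]1[CH2:2][CH:6]=[CH:7][C@@H:8]2COC[C@@H:1]21` the bond C2-C3 forms and so does C8-C1. C6-C7 rises to a double bond. C2-C6 drops to a single bond, and C7-C8 and C3-C1 do likewise. The product holds a six-membered carbon ring fused to a five-membered ring with one oxygen. The transition state asked about is the cis one.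

How high did the barrier look from there? The forecaster reasoned that the diene bears only alkyl substitution and that the alkene bears an oxygen donor. It therefore expected no strong pairing of a giving and a taking partner. The forecaster thought the ether chain would do little for the electronic barrier. It expected the barrier of an unactivated cycloaddition.

Which of the new bonds would be the tighter one? The forecaster argued that the short chain should pull C8 and C1 toward each other. It reasoned also that C1 would be the nucleophilic end of the alkene, so C8-C1 should be the shorter contact. The forecaster judged C3 to be the less reactive carbon and thought C2 could hang back. C2-C3 was expected to be the longer distance.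

Where on the way would the saddle point lie? The forecaster pictured both contacts as still beyond their final lengths, with the diene only partly reshaped. It concluded that the transition state should be central.

Now the optimised geometry. At the saddle point the calculation finds C2-C3 measuring 2.24 Å at the transition state. The forecast of 2.32 Å for C2-C3 was 0.08 Å too long, which counts as a hit. By the end of the path the structure has C2-C3 measuring 1.53 Å at the product end of the path.

The ring-fusion contact comes next, and the same structure has C8-C1 measuring 2.20 Å at the transition state. On this distance, the forecast of 2.15 Å for C8-C1 was 0.05 Å too short, which counts as a hit. Set side by side, C2-C3 at the transition state, 2.24 Å, is longer than C8-C1, 2.20 Å.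

How far have the bonds come? A convention is needed here: the bond orders are of Wiberg's kind, in the IAO basis and the charges are IAO charges, at B3LYP-D3(BJ)/def2-SVP. For the contact at the methylene end, C2-C3 has covered 36% of the way to its product bond order at the transition state, and for its partner, C8-C1 has covered 39% of the way to its product bond order. C8-C1 and C2-C3 are about equally far along at the transition state. Inside the carbon frame the computed values include a bond order of 1.40 for C6-C7 at the transition state and a bond order of 1.41 for C3-C1. On average the two forming bonds stand at 37% of their change in bond order. As to the place of the saddle point, the blind forecast that the transition state would be central does not hold: the transition state is early.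

Does the path hold any stop on the way? The path has a single stage, and along the path C8-C1 and C2-C3 change together.

What remains is the energy. For everything below, the level is PBE0-D3(BJ)/def2-TZVP//B3LYP-D3(BJ)/def2-SVP in the gas phase and the energies are given in electronic energy, unless something else is named; a barrier is counted from the reactant at its lowest located minimum. The ring closure ends with a reaction energy in electronic energy between the separate, relaxed molecules of the two sides at PBE0-D3(BJ)/def2-TZVP//B3LYP-D3(BJ)/def2-SVP in the gas phase that comes to -39.9 kcal/mol. A continuum of acetonitrile was tried as well: going from the gas phase to the SMD (solvation model based on density) continuum model of acetonitrile at B3LYP-D3(BJ)/def2-SVP, in electronic energy, moves the barrier, counted from the reactant at its lowest located minimum, by 0.0 kcal/mol, which counts as about the same. For the climb itself, with the saddle point and the minima on both sides kept as optimised at B3LYP-D3(BJ)/def2-SVP, the barrier in electronic energy above the reactant at its lowest located minimum in the gas phase comes to 27.7 kcal/mol at B3LYP-D3(BJ)/def2-SVP, 33.3 kcal/mol at B3LYP/6-31G(d), 26.5 kcal/mol at B3LYP-D3(BJ)/6-31G(d), 31.9 kcal/mol at M06-2X/def2-TZVP and 26.4 kcal/mol at PBE0-D3(BJ)/def2-TZVP. The blind forecast of 24.0 kcal/mol for the barrier in electronic energy above the reactant at its lowest located minimum at PBE0-D3(BJ)/def2-TZVP//B3LYP-D3(BJ)/def2-SVP in the gas phase was 2.4 kcal/mol too low.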